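`CC(C)(C)[C:7](/[CH:8]=[CH:1]\[CH3:4])=[O:6]`

A tert-butyl group sits on the carbonyl carbon C7, next to the carbonyl oxygen O6, and C8 joins C7 to the alkene carbon C1, which carries the methyl carbon C4: `CC(C)(C)[C:7](/[CH:8]=[CH:1]\[CH3:4])=[O:6]>>CC(C)(C)/[C:7](=[CH:8]/[CH:1]=[CH2:4])[OH:6]`. The step drawn here, read from left to right, is a [1,5] sigmatropic shift of hydrogen from a methyl group, cis to the carbonyl group, to the oxygen of an enone or enal, giving a dienol. H4-O6 forms and H4-C4 breaks; C4-C1 rises to a double bond, C8-C7 rises to a double bond, C1-C8 drops to a single bond and C7-O6 drops to a single bond.

The forecaster reasoned that the cis geometry would bring the methyl group and the carbonyl oxygen within reach of each other. The forecaster thought that the hydrogen would still have to bridge a carbon and an oxygen lying rather far apart. The breaking carbon-hydrogen bond was mistakenly thought to be unactivated; it is in fact allylic. The forecaster expected a barrier below that of a pure hydrocarbon hydrogen shift, because oxygen would be the acceptor and some conjugation would stay in place at the transition state. The tert-butyl group should act mainly as a spectator. The forecaster reasoned that turning a ketone into an enol should cost energy, because a carbon-oxygen double bond should be worth more than what replaces it. Conjugation in the dienol should recover some of that cost, and the tert-butyl group should stabilise the more substituted double bond a little further. The step should still be uphill.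

Unless something else is named, barriers are counted from the reactant at its lowest located minimum and given in electronic energy, in the gas phase, at ωB97M-V/def2-TZVP//B3LYP-D3(BJ)/def2-SVP. The climb to the saddle point comes out as a 30.5 kcal/mol barrier at ωB97M-V/def2-TZVP//B3LYP-D3(BJ)/def2-SVP in the gas phase, in electronic energy, above the reactant at its lowest located minimum. For the barrier, the blind forecast of 36.0 kcal/mol for the barrier in electronic energy above the reactant at its lowest located minimum at ωB97M-V/def2-TZVP//B3LYP-D3(BJ)/def2-SVP in the gas phase came out 5.5 kcal/mol too high. Another starting point gives a 30.8 kcal/mol barrier at ωB97M-V/def2-TZVP//B3LYP-D3(BJ)/def2-SVP in the gas phase, in electronic energy, above the minimum at the reactant end of the path.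

The level of theory is the next thing to vary. Level after level on the same structures (the saddle point and the minima on both sides, from B3LYP-D3(BJ)/def2-SVP), the barrier in electronic energy above the reactant at its lowest located minimum in the gas phase reads 28.0 kcal/mol at B3LYP-D3(BJ)/def2-SVP, 32.1 kcal/mol at B3LYP/6-31G(d), 32.6 kcal/mol at M06-2X/6-31G(d), 31.1 kcal/mol at ωB97X-D/def2-TZVP and 30.5 kcal/mol at ωB97M-V/def2-TZVP. Set against the geometry's own level, the three single-point comparisons run in turn. From B3LYP-D3(BJ)/def2-SVP to B3LYP/6-31G(d)//B3LYP-D3(BJ)/def2-SVP the barrier, counted from the reactant at its lowest located minimum, rises by 4.1 kcal/mol; both barriers are in electronic energy in the gas phase. Next, from B3LYP-D3(BJ)/def2-SVP to M06-2X/6-31G(d)//B3LYP-D3(BJ)/def2-SVP the barrier, counted from the reactant at its lowest located minimum, rises by 4.6 kcal/mol; both barriers are in electronic energy in the gas phase. Then, from B3LYP-D3(BJ)/def2-SVP to ωB97X-D/def2-TZVP//B3LYP-D3(BJ)/def2-SVP the barrier, counted from the reactant at its lowest located minimum, rises by 3.1 kcal/mol; both barriers are in electronic energy in the gas phase.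

The medium is varied last. At B3LYP-D3(BJ)/def2-SVP, in electronic energy, a conductor-like polarizable continuum model of acetonitrile in place of the gas phase raises the barrier, counted from the reactant at its lowest located minimum, by 1.3 kcal/mol. Next, at B3LYP-D3(BJ)/def2-SVP, in electronic energy, the SMD (solvation model based on density) continuum model of acetonitrile in place of the gas phase raises the barrier, counted from the reactant at its lowest located minimum, by 1.2 kcal/mol. At B3LYP-D3(BJ)/def2-SVP, in electronic energy, a conductor-like polarizable continuum model of toluene in place of the gas phase moves the barrier, counted from the reactant at its lowest located minimum, by 0.7 kcal/mol: the two values count as about the same. Then, at B3LYP-D3(BJ)/def2-SVP, in electronic energy, the SMD (solvation model based on density) continuum model of toluene in place of the gas phase moves the barrier, counted from the reactant at its lowest located minimum, by 0.6 kcal/mol: the two values count as about the same.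

The step leads to the dienol. The path ends with a reaction energy of 9.9 kcal/mol at ωB97M-V/def2-TZVP//B3LYP-D3(BJ)/def2-SVP in the gas phase, in electronic energy, between the minima at the two ends of the path. It also shows a reaction energy of 10.3 kcal/mol at B3LYP-D3(BJ)/def2-SVP in the gas phase, in electronic energy, between the minima at the two ends of the path. The step carries a reaction energy of 9.5 kcal/mol at ωB97M-V/def2-TZVP//B3LYP-D3(BJ)/def2-SVP in the gas phase, in electronic energy, between the reactant and the product, each at its lowest located minimum. The blind forecast of 10.0 kcal/mol for the reaction energy in electronic energy between the reactant and the product, each at its lowest located minimum at ωB97M-V/def2-TZVP//B3LYP-D3(BJ)/def2-SVP in the gas phase came out 0.5 kcal/mol too high, which counts as a hit.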